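A: The forecaster had the drawn structures in front of it, the list of bonds that change, the level, the medium and the question. It had no number of the calculation: no energy, no length, no bond order. The step is `COC(=O)[C:6]1=[C:8](Cl)[C@@H:9]2CC[C@H:5]1[C:1]2=[O:4]>>COC(=O)[C:6]1=[CH:5]CC[CH:9]=[C:8]1Cl.[C-:1]#[O+:4]`.

B: What does the drawing offer?

A: A six-membered ring holds C5, C6, C8, C9 and two methylene carbons. C6 carries the methyl ester group, C8 carries the chlorine, and C6 and C8 share the double bond. C1 is a carbonyl carbon, bonded to O4, and it bridges the ring from C5 to C9. The step drawn here, read from left to right, is a cheletropic loss of carbon monoxide from a cyclic ketone to a diene.

B: Which bonds have to change?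

A: C9-C1 and C5-C1 break, so C1 leaves with O4 as carbon monoxide. C9-C8 rises to a double bond, C6-C5 rises to a double bond, C1-O4 rises to a triple bond, and C8-C6 drops to a single bond.

B: What did the forecaster make of that?

A: The forecaster reasoned that the ester group and the chlorine could delocalize the character that builds on the ring carbons as the bridge bonds loosen. It expected that to lower the barrier somewhat.

B: Did it commit itself to figures?

A: It guessed one value for the barrier and one length for each of the two breaking bonds. It expected both bonds to be stretched at the saddle point.

B: And the position of the saddle point along the path?

A: The forecaster reasoned that the products should be much more stable than the reactant. It reasoned too that bond cleavage would be only partly done at the saddle point. It concluded that the transition state would be central.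

B: Then over to the calculation. What kind of path does it find?

A: The path runs in one stage.

B: Take the two bridge bonds, then.

A: The path opens with a C9-C1 distance of 1.55 Å at the reactant end of the path and a C5-C1 distance of 1.54 Å.

B: And at the saddle point?

A: The optimised structure has a C9-C1 distance of 2.21 Å at the transition state. The forecast of 2.08 Å for C9-C1 is 0.13 Å shorter than the calculated value and counts as a hit.

B: The other bridge bond?

A: The same structure has a C5-C1 distance of 2.04 Å. The forecast of 2.18 Å for C5-C1 is 0.14 Å longer than the calculated value and counts as a hit.

B: Distances are one measure. What about the electrons in those bonds?

A: One convention for what comes next: by bond order is meant the Wiberg bond order in the IAO basis, by charge the IAO charge, at B3LYP-D3(BJ)/def2-SVP. The saddle point has C9-C1 with a bond order of 0.33 at the transition state and C5-C1 with a bond order of 0.42. C9-C1 stands at 64% of its change in bond order, and C5-C1 stands at 54% of its change in bond order. On average the two breaking bonds stand at 59% of their change in bond order, with a synchronicity of 0.92 at the transition state.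

B: So what is the verdict on the look of the transition state as a whole?

A: The blind forecast that the transition state would be central holds: the saddle point is central.

B: What of the ring bonds and the leaving group at that point?

A: The ring has C9-C8 with a bond order of 1.42 at the transition state, C6-C5 with a bond order of 1.32 and C8-C6 with a bond order of 1.31. The leaving group has C1-O4 with a bond order of 2.27.

B: Does charge move on the way there?

A: The leaving carbon goes from C1 with a charge of 0.40 e at the reactant end of the path to C1 with a charge of 0.20 e at the transition state. One bridgehead goes from C9 with a charge of -0.17 e at the reactant end of the path to C9 with a charge of -0.14 e at the transition state. The other goes from C5 with a charge of -0.15 e at the reactant end of the path to C5 with a charge of -0.07 e at the transition state.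

B: That leaves the energies. Where do the two sides of the step stand?

A: Energies are given in free energy (harmonic, 1 atm) at ωB97M-V/def2-TZVP//B3LYP-D3(BJ)/def2-SVP in the gas phase, unless something else is named, and a barrier is counted from the reactant at its lowest located minimum. Between the two sides stands a reaction energy of -5.8 kcal/mol in free energy (harmonic, 1 atm) between the separate, relaxed molecules of the two sides at ωB97M-V/def2-TZVP//B3LYP-D3(BJ)/def2-SVP in the gas phase.

B: And how high is the saddle point?

A: The calculation finds a barrier of 34.6 kcal/mol in free energy (harmonic, 1 atm) above the reactant at its lowest located minimum at ωB97M-V/def2-TZVP//B3LYP-D3(BJ)/def2-SVP in the gas phase. The blind forecast of 31.0 kcal/mol for the barrier in free energy (harmonic, 1 atm) above the reactant at its lowest located minimum at ωB97M-V/def2-TZVP//B3LYP-D3(BJ)/def2-SVP in the gas phase lies 3.6 kcal/mol under the calculated value.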